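Let us start with the structures on the board, and read them before we reason about anything: `CC1(C)[NH:8][CH:2]1[OH:7].C[CH:3]=[CH2:1]>>CC(C)([NH:8][CH:3](C)[CH3:1])[CH:2]=[O:7]`. What sits on the reacting atoms? On the left you have a three-membered ring made of N8, C2 and a carbon that carries two methyl groups. C2 sits in that ring and bears the hydroxyl group, O7 with its hydrogen H7. N8 bears a hydrogen of its own, and it is bonded to C2 and to the dimethyl carbon. The second molecule is a small alkene: C3 carries a methyl group, and C1 is the bare methylene end.

Now compare the right-hand side. What has happened to each group? The ring is gone, and C2 is an aldehyde carbon attached to the dimethyl carbon. N8 is still attached to the dimethyl carbon, but its other carbon is now C3. H7 has moved to C1, which is a methyl group in the product. So you can list the changes straight from the drawing. Two bonds form, C1-H7 and C3-N8. Two bonds break, O7-H7 and N8-C2. C2-O7 rises to a double bond, and C3-C1 drops to a single bond. Follow the reacting atoms round and you get a ring of six atoms at the transition state: O7, H7, C1, C3, N8, C2, and back to O7.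

What would you forecast from that alone? Somebody did try, with the structures and no numbers. The forecaster reasoned that adding the hydroxyl proton to an unactivated alkene would be hard. It argued that the oxygen lone pair would have to push out the nitrogen, and that the nitrogen would have to attack C3 as a nucleophile. The forecaster inferred a value for the barrier from these demands. The forecaster reasoned that O7-H7 would stretch first. That stretching should build alkoxide character on O7 and cationic character at C3. Only then should the nitrogen lone pair engage C3, and N8-C2 should lengthen as the carbonyl formed. The transition state should be central, midway between proton transfer and ring cleavage. The path should run in two stages through one transition state.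

Now let us walk along the path. What follows is electronic energy at B3LYP-D3(BJ)/def2-SVP in the gas phase wherever nothing else is named, with each barrier counted from the complex of the two partners. By bond order is meant the Wiberg bond order in the IAO basis.

Keep your eye on two atoms: H7 with its contacts to O7 and C1, and N8 with its contacts to C2 and C3. At 2% of the stretch of the path in which the bonds change the electronic energy at B3LYP-D3(BJ)/def2-SVP in the gas phase is 18.3 kcal/mol above the complex of the two partners, with C1-H7 at 1.85 Å (bond order 0.07), C3-N8 at 2.27 Å (0.10), O7-H7 at 0.98 Å (0.78), N8-C2 at 1.45 Å (0.96).

Where is the top of the climb? The transition state comes at 32% of the stretch of the path in which the bonds change. The climb to it comes out as a barrier in electronic energy above the complex of the two partners at B3LYP-D3(BJ)/def2-SVP in the gas phase that comes to 36.4 kcal/mol. Beside it stands a barrier in electronic energy above the complex of the two partners at ωB97M-V/def2-TZVP//B3LYP-D3(BJ)/def2-SVP in the gas phase that comes to 41.6 kcal/mol. The blind forecast of 38.0 kcal/mol for the barrier in electronic energy above the complex of the two partners at B3LYP-D3(BJ)/def2-SVP in the gas phase lies 1.6 kcal/mol over the calculated value and counts as a hit.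

Stay at the top for a moment, and ask how far each bond has come there. At the transition state, O7-H7 and C1-H7 are about equally far along. O7-H7 is further along than N8-C2 at the transition state. As for its place on the path, the blind forecast that the transition state would be central does not hold: judged by how far the bond changes have come, the transition state is early.

Do the bonds change together or one after the other? Take the two contacts of the moving hydrogen: along the path O7-H7 and C1-H7 change together. Then turn to the two bonds that break. O7-H7 reaches half of its change at 34% of the stretch of the path in which the bonds change, and N8-C2 reaches half of its change at 55% of that stretch. The blind forecast that O7-H7 would change before N8-C2 along the path holds: along the path N8-C2 lags behind O7-H7. Nitrogen has two bonds of its own to compare: along the path C3-N8 changes before N8-C2. What about the shape of the whole path? The blind forecast that the path would run in two stages does not hold: along the path the bonds change in one stage.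

Go on past the top now, and look at the same four bonds once more. At 75% of the stretch of the path in which the bonds change the electronic energy at B3LYP-D3(BJ)/def2-SVP in the gas phase is 10.2 kcal/mol below the complex of the two partners, with C1-H7 at 1.09 Å (bond order 0.91), C3-N8 at 1.48 Å (0.98), O7-H7 at 1.86 Å (0.04), N8-C2 at 1.95 Å (0.27). Be careful here: the point at 75% of that stretch is not the path's end: its energy stands 23.5 kcal/mol above the minimum at the product end of the path. The calculation closes with a reaction energy of -33.7 kcal/mol in electronic energy between the minima at the two ends of the path at B3LYP-D3(BJ)/def2-SVP in the gas phase.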